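Two bonds have to be made in `COC(=O)[N-:3]/[N+:7](C)=[N:8]/C.CO[C:9]#[C:2]C>>COC(=O)[N:3]1[N:7](C)[N:8](C)[C:2](C)=[C:9]1OC`: N8-C2 and N3-C9. No bond is drawn as breaking. The N8-N7 double bond drops to a single bond, and the C2-C9 triple bond drops to a double bond. N7-N3 is drawn single on both sides of the arrow.

As drawn, from left to right, this step is a 1,3-dipolar cycloaddition of an azimine to an alkyne.

Take the structures in turn. In `C/[N:8]=[N+:7](\C)[N-:3]C(=O)OC` the three nitrogens form a chain, with N7 in the middle carrying the formal positive charge and a methyl group. N3, at one end, carries the formal negative charge and the methoxycarbonyl group. N8, at the other end, carries a methyl group. The two ends of this chain are the atoms that take up new bonds. In `C[C:2]#[C:9]OC` the two carbons of the triple bond are C9, which carries the methoxy group, and C2, which carries a methyl group. As drawn, N8 pairs with C2 and N3 pairs with C9, so the methoxy-bearing carbon ends up beside the nitrogen with the methoxycarbonyl group.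

The product `COC(=O)[N:3]1[C:9](OC)=[C:2](C)[N:8](C)[N:7]1C` holds a five-membered ring. Going round it one meets N3, N7, N8, C2 and C9. Every substituent stays in place, and the formal charges of the drawing are gone.

Throughout, the level is B3LYP-D3(BJ)/def2-SVP in the gas phase and the energies are given in electronic energy, unless something else is named; a barrier is counted from the complex of the two partners. Bond orders are Wiberg bond orders in the IAO basis.

The atoms to watch along the path are N8 with C2 and N3 with C9. 1% into the stretch of the path in which the bonds change, the electronic energy at B3LYP-D3(BJ)/def2-SVP in the gas phase stands at 9.9 kcal/mol above the complex of the two partners; N8-C2 is 2.60 Å long (bond order 0.06), N3-C9 is 2.71 Å long (0.05).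

Where does the transition state lie? The transition state comes at 36% of the stretch of the path in which the bonds change.

How high does that point stand? The calculation gives a barrier in electronic energy above the complex of the two partners at B3LYP-D3(BJ)/def2-SVP in the gas phase that comes to 17.0 kcal/mol. Beside it stands a barrier in electronic energy above the complex of the two partners at ωB97M-V/def2-TZVP//B3LYP-D3(BJ)/def2-SVP in the gas phase that comes to 21.5 kcal/mol.

How far along have the bond changes come at the transition state? Judged by how far the bond changes have come, the transition state is early. The path has a single stage.

The next look goes once more to N8-C2 and N3-C9, on the far side of the transition state. 75% into the stretch of the path in which the bonds change, the electronic energy at B3LYP-D3(BJ)/def2-SVP in the gas phase stands at 8.5 kcal/mol below the complex of the two partners; N8-C2 is 1.66 Å long (bond order 0.87), N3-C9 is 1.88 Å long (0.67). The point at 75% of that stretch is not the path's end: its energy stands 41.8 kcal/mol above the minimum at the product end of the path. The step comes out with a reaction energy in electronic energy between the minima at the two ends of the path at B3LYP-D3(BJ)/def2-SVP in the gas phase that comes to -50.3 kcal/mol.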